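`C/[N+:3]([CH2-:5])=[CH:2]\C#N.N#C[C:9]#[CH:4]`

Two bonds have to be made here: C2-C9 forms and C5-C4 forms. Nothing in the drawn structures breaks outright. The partners are `C/[N+:3]([CH2-:5])=[CH:2]\C#N` and `N#C[C:9]#[CH:4]`. In the ylide, N3 carries the formal positive charge and sits between C2, which bears a cyano group, and the methylene carbon C5, which carries the formal negative charge. In the alkyne, C9 bears the cyano group and C4 is the terminal carbon with its hydrogen. The double bond N3-C2 drops to a single bond and the triple bond C9-C4 drops to a double bond in the product `C[N:3]1[CH2:5][CH:4]=[C:9](C#N)[C@H:2]1C#N`. That product is a five-membered ring made of one nitrogen and four carbons, with cyano groups on two neighbouring ring carbons.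

For anyone planning to use this step, the practical question is how high the hill between the free partners and the ring is. A second question comes straight behind it: how does that figure depend on the method chosen to evaluate the same geometries?

A convention has to be fixed before any energy is quoted: what follows is electronic energy at ωB97M-V/def2-TZVP on geometries from B3LYP-D3(BJ)/def2-SVP in the gas phase wherever nothing else is named, with each barrier counted from the separated molecules. With that convention, the saddle point stands as a 0.1 kcal/mol barrier in electronic energy above the separated molecules at ωB97M-V/def2-TZVP//B3LYP-D3(BJ)/def2-SVP in the gas phase.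

Now the same structures, evaluated in four ways: on the geometries optimised at B3LYP-D3(BJ)/def2-SVP, the saddle point's and those of the minima on both sides, the barrier in electronic energy above the separated molecules in the gas phase comes to -3.2 kcal/mol at B3LYP-D3(BJ)/def2-SVP, -4.0 kcal/mol at PBE0-D3(BJ)/def2-SVP, -2.4 kcal/mol at PBE0-D3(BJ)/def2-TZVP and 0.1 kcal/mol at ωB97M-V/def2-TZVP. Some of these entries carry a minus sign, which places the saddle point below the free partners in those evaluations.

What does each change of method do against the method that supplied the geometries? With the basis set kept as it was, set against B3LYP-D3(BJ)/def2-SVP, PBE0-D3(BJ)/def2-SVP//B3LYP-D3(BJ)/def2-SVP moves the barrier, counted from the separated molecules, by 0.8 kcal/mol, which counts as about the same, both in electronic energy in the gas phase. For the other evaluation with that functional, set against B3LYP-D3(BJ)/def2-SVP, PBE0-D3(BJ)/def2-TZVP//B3LYP-D3(BJ)/def2-SVP moves the barrier, counted from the separated molecules, by 0.8 kcal/mol, which counts as about the same, both in electronic energy in the gas phase.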